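`O=[C:8]=[CH:7]Br.C1CC([CH:4]=[O:6])C1`

As drawn, one partner carries a bromine atom and a hydrogen on C7, the end carbon of the ketene, and C8 next to it bears the terminal oxygen. In the aldehyde, C4 carries a hydrogen, a cyclobutyl ring and the doubly bonded O6. The reaction reads `O=[C:8]=[CH:7]Br.C1CC([CH:4]=[O:6])C1>>O=[C:8]1[C@@H:7](Br)[C@H:4](C2CCC2)[O:6]1`. The step drawn here, read from left to right, is a [2+2] cycloaddition of a ketene with a carbonyl compound to a beta-lactone. Two bonds form, C7-C4 and C8-O6, while C7-C8 and C4-O6 each drop to a single bond. The product is a four-membered lactone ring with the bromine and the cyclobutyl ring on adjacent carbons.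

The forecaster pictured a concerted but highly asynchronous event. The attack of O6 on C8 was thought to lead, and the C7-C4 bond was thought to close later. The forecaster reasoned that bromine on C7 should help the leading attack and should make the trailing bond somewhat less favourable. The cyclobutyl group was thought to raise the barrier slightly. With no solvent present, a zwitterion-like transition state should receive no stabilisation. For the overall step, the forecaster reasoned that trading pi bonds for new single bonds should release energy. It expected the new four-membered ring to remove much of that gain, and it argued that a high-energy ketene should still leave the step clearly downhill.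

For the numbers that follow, energies are given in electronic energy at ωB97M-V/def2-TZVP//B3LYP-D3(BJ)/def2-SVP in the gas phase, unless something else is named, and a barrier is counted from the separated molecules. The calculation arrives at a barrier of 17.0 kcal/mol in electronic energy above the separated molecules at ωB97M-V/def2-TZVP//B3LYP-D3(BJ)/def2-SVP in the gas phase. The blind forecast of 26.0 kcal/mol for the barrier in electronic energy above the separated molecules at ωB97M-V/def2-TZVP//B3LYP-D3(BJ)/def2-SVP in the gas phase lies 9.0 kcal/mol over the calculated value.

That count is one of two available here. The saddle point stays the same while the starting point moves. On this footing the step requires a barrier of 22.7 kcal/mol in electronic energy above the complex of the two partners at ωB97M-V/def2-TZVP//B3LYP-D3(BJ)/def2-SVP in the gas phase. Counted from the complex of the two partners the barrier in electronic energy at B3LYP-D3(BJ)/def2-SVP in the gas phase is 7.6 kcal/mol higher than counted from the separated molecules. Keep basis-set superposition in mind: with a double-zeta basis, partners that sit close use each other's basis functions, so the complex and the saddle point both come out a few kcal/mol too low relative to the separated molecules.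

The same structures can also be reassessed by other methods. On the geometries optimised at B3LYP-D3(BJ)/def2-SVP, the saddle point's and those of the minima on both sides, the barrier in electronic energy above the separated molecules in the gas phase comes to 12.5 kcal/mol at B3LYP-D3(BJ)/def2-SVP, 14.9 kcal/mol at B3LYP-D3(BJ)/def2-TZVP, 15.0 kcal/mol at M06-2X/6-31G(d), 18.2 kcal/mol at ωB97X-D/def2-TZVP and 17.0 kcal/mol at ωB97M-V/def2-TZVP. Taking the shifts singly, set against B3LYP-D3(BJ)/def2-SVP, B3LYP-D3(BJ)/def2-TZVP//B3LYP-D3(BJ)/def2-SVP raises the barrier, counted from the separated molecules, by 2.4 kcal/mol, both in electronic energy in the gas phase. Next, set against B3LYP-D3(BJ)/def2-SVP, M06-2X/6-31G(d)//B3LYP-D3(BJ)/def2-SVP raises the barrier, counted from the separated molecules, by 2.5 kcal/mol, both in electronic energy in the gas phase. Finally, set against B3LYP-D3(BJ)/def2-SVP, ωB97X-D/def2-TZVP//B3LYP-D3(BJ)/def2-SVP raises the barrier, counted from the separated molecules, by 5.8 kcal/mol, both in electronic energy in the gas phase.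

The step ends in the lactone. The calculation places on it a reaction energy in electronic energy between the separate, relaxed molecules of the two sides at ωB97M-V/def2-TZVP//B3LYP-D3(BJ)/def2-SVP in the gas phase that comes to -38.2 kcal/mol. The blind forecast of -21.0 kcal/mol for the reaction energy in electronic energy between the separate, relaxed molecules of the two sides at ωB97M-V/def2-TZVP//B3LYP-D3(BJ)/def2-SVP in the gas phase lies 17.2 kcal/mol over the calculated value. Beside this stands a reaction energy in electronic energy between the minima at the two ends of the path at ωB97M-V/def2-TZVP//B3LYP-D3(BJ)/def2-SVP in the gas phase that comes to -31.8 kcal/mol. The path also carries a reaction energy in electronic energy between the minima at the two ends of the path at B3LYP-D3(BJ)/def2-SVP in the gas phase that comes to -29.1 kcal/mol.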